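`CC(C)C[N+:4](=[CH2:6])[CH-:1][CH:7]=[C:3](C)[CH3:5]>>CC(C)C[N:4]([CH3:6])/[CH:1]=[CH:7]\[C:3](C)=[CH2:5]`

`C[C:3](=[CH:7][CH-:1][N+:4](c1ccc([N+](=O)[O-])cc1)=[CH2:6])[CH3:5]>>C[C:3](/[CH:7]=[CH:1]\[N:4](c1ccc([N+](=O)[O-])cc1)[CH3:6])=[CH2:5]`

The two reactions shown share their class: either one, taken from left to right as drawn, is a [1,6] shift of hydrogen from a methyl group, cis to the dipole on the far carbon of the vinyl group, to the methylene end of a vinyl azomethine ylide, giving an N-methyl-1-aminodiene.

The same seven named atoms, N4, C1, C7, C3, C5, C6 and H5, take part in the isobutyl member and in the 4-nitrophenyl member, and the drawn changes among them are identical. On the left-hand side of each reaction stands the vinyl azomethine ylide. N4 carries a formal positive charge and C1 a formal negative charge, while C3 bears two methyl groups, one of which is C5, the carbon that carries H5. On the right-hand side stands the diene, in which C1 and N4 carry no formal charge and C6 is a methyl group on N4. The new bond is H5-C6, and H5-C5 is lost. C5-C3 and C7-C1 each rise to a double bond; C3-C7 and N4-C6 each drop to a single bond.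

The one group that is changed is the substituent on N4. In the isobutyl member it is an isobutyl group, attached through its methylene carbon. In the 4-nitrophenyl member it is a 4-nitrophenyl group, attached through a ring carbon, with the nitro group on the ring carbon opposite. On both sides this group sits directly on N4, an atom whose bond to C6 changes. N4 lies one bond from C6 and four bonds from C5, by way of C1, C7 and C3.

Two reaction energies within 1.0 kcal/mol of each other are too close to call; otherwise the more negative one is named as the lower; the level B3LYP-D3(BJ)/def2-SVP and the gas phase are common to the four reaction energies; a reaction energy is, for both members, the difference between the reactant and the product, each at its lowest located minimum, left-hand side subtracted from right-hand side; the four numbers rest on the structures optimised at B3LYP-D3(BJ)/def2-SVP, on which the harmonic frequencies are computed at the same level; each free energy is that of ideal gases at 1 atm and 298.15 K.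

Taken in electronic energy, the reaction energy is -18.9 kcal/mol in the isobutyl member's case and -28.4 kcal/mol in the 4-nitrophenyl member's: a difference of 9.5 kcal/mol, and the 4-nitrophenyl member lies lower.

The isobutyl member has a reaction energy of -17.7 kcal/mol in free energy, the 4-nitrophenyl member one of -25.7 kcal/mol; the difference comes to 8.0 kcal/mol, and the lower value belongs to the 4-nitrophenyl member.

The 4-nitrophenyl member's reaction energy less the isobutyl member's equals the energy of an exchange on paper, in which the 4-nitrophenyl member's reaction runs forwards and the isobutyl member's backwards.

From electronic energy to free energy, +1.2 kcal/mol is the shift of the isobutyl member's reaction energy and +2.7 kcal/mol that of the 4-nitrophenyl member's; the difference between the two changes by 1.5 kcal/mol, from -9.5 kcal/mol to -8.0 kcal/mol.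

Within the class (58 counted pairs from 63 reactions), the median shift of a reaction energy is 1.4 kcal/mol in size, the median change of a difference 0.4 kcal/mol; eight in ten differences change by 1.4 kcal/mol or less; 51 pairs can be ranked in electronic energy, and in free energy the ranking is unchanged in 48, reversed in none and lost, as too close, in 3; this pair is one of the pairs counted for the class.

If a pair is a new one of this class, no correction is applied: the difference in electronic energy is taken over in free energy, and eight times out of ten that misses by 1.4 kcal/mol or less; of the 51 ranked pairs the ranking survives in 48; for a single reaction energy the median shift is 1.4 kcal/mol: at least twice a difference's 0.4 kcal/mol; the 1.4 kcal/mol reflects how the differences scatter, not how accurate the harmonic treatment is.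

For this pair the rule is off by 1.5 kcal/mol, a miss outside the 1.4 kcal/mol that covers eight pairs in ten; and the 4-nitrophenyl member keeps the lower reaction energy from electronic energy to free energy.

How often such an estimate holds was counted on some computed cases of the class; for further cases it may hold less often.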